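In `CC[C:5]([C-:4](S(C)(=O)=O)[N+:6](C)=[CH2:8])=[O:2]>>CC[C:5]1=[C:4](S(C)(=O)=O)[N:6](C)[CH2:8][O:2]1` the bond C8-O2 has to be made, while N6-C8 and C5-O2 each drop to a single bond and C4-C5 rises to a double bond. The step drawn here, read from left to right, is a ring closure of an acyl azomethine ylide to a 4-oxazoline. The reactant holds the reacting atoms in an open chain that runs O2, C5, C4, N6, C8, with O2 and C8 as its two unbonded ends. C5 is a ketone carbon, and it carries the ethyl group beside its link to C4. C4 has the formal negative charge and bears the methylsulfonyl group, attached through sulfur. N6 has the formal positive charge and bears a methyl group. C8 is a methylene end with two hydrogens. New in the product is a five-membered ring, closed through the oxygen atom O2, and it has no formal charges. C8 now stands as a ring methylene between N6 and O2, C5 bears O2 as a ring oxygen, and N6 is a neutral ring nitrogen. Geometries from B3LYP-D3(BJ)/def2-SVP; on them electronic energies in the gas phase, barriers from the reactant at its lowest located minimum. From B3LYP/def2-SVP to B3LYP-D3(BJ)/def2-SVP this step's barrier goes from 1.8 kcal/mol to 2.0 kcal/mol: by +0.2 kcal/mol. In its class 55 steps are computed alike, median move -0.1 kcal/mol; the middle eight tenths reach from -0.8 kcal/mol to +0.4 kcal/mol: this step lies inside that span. The class's median move, -0.1 kcal/mol, is slight, and the allowance is what counts; the class's median added to the barrier at B3LYP/def2-SVP estimates the barrier at B3LYP-D3(BJ)/def2-SVP for a next step computed alike, 0.7 kcal/mol being the allowance: for eight of ten or more of the counted steps the allowance was enough. Left as they are, this step's two barriers are 0.2 kcal/mol apart; after the median is added the sum, 1.7 kcal/mol, stands 0.3 kcal/mol away, within the allowance; for this one step adding the median widens the miss. This step is itself among the 55 steps counted.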